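How long is the one bond that must break here when the system stands at its saddle point, and how high is that saddle point? The step is drawn as `O=C(C1CCC1)[N:3]1[CH:5]=[CH:8][CH2:1]1>>O=C(C1CCC1)/[N:3]=[CH:5]/[CH:8]=[CH2:1]`. The step drawn here, read from left to right, is a ring opening of N-acyl-2-azetines to N-acyl-1-azadienes. The reactant holds a four-membered ring of one nitrogen and three carbons. The acyl group on that nitrogen carries a cyclobutane ring, and nothing in the drawing touches this ring or the carbonyl group. Within the reacting ring, a double bond joins C5 and C8, and C1 is a methylene carbon bonded to N3 and C8. One bond breaks: N3-C1. The drawing also demands that N3-C5 rises to a double bond, that C8-C1 rises to a double bond, and that C5-C8 drops to a single bond. In the product the nitrogen still carries the acyl group, and the open chain ends at the methylene carbon C1.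

What length does N3-C1 reach at the saddle point, and where do the neighbouring bonds stand there? Which end of the breaking bond takes up charge? The computed path opens with an N3-C1 distance of 1.48 Å at the reactant end of the path and reaches an N3-C1 distance of 2.05 Å at the transition state. The bond orders are of Wiberg's kind, in the IAO basis and the charges are IAO charges, at B3LYP-D3(BJ)/def2-SVP. In these terms, N3-C1 stands at 47% of its change in bond order at the transition state, and the structure has an N3-C1 bond order of 0.56. The neighbouring bonds show an N3-C5 bond order of 1.39, a C8-C1 bond order of 1.33 and a C5-C8 bond order of 1.51. The saddle point is central. At the nitrogen end, the calculation has a charge of -0.16 e on N3 at the reactant end of the path and a charge of -0.25 e on N3 at the transition state. At the carbon end, it has a charge of -0.12 e on C1 at the reactant end of the path and a charge of -0.11 e on C1 at the transition state.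

There remain the height of the climb and the place where the step ends. Unless something else is named, barriers are counted from the reactant at its lowest located minimum and given in electronic energy, in the gas phase, at ωB97M-V/def2-TZVP//B3LYP-D3(BJ)/def2-SVP. Passage over the saddle point costs a 37.1 kcal/mol barrier at ωB97M-V/def2-TZVP//B3LYP-D3(BJ)/def2-SVP in the gas phase, in electronic energy, above the reactant at its lowest located minimum. The step ends with a -11.8 kcal/mol reaction energy at ωB97M-V/def2-TZVP//B3LYP-D3(BJ)/def2-SVP in the gas phase, in electronic energy, between the reactant and the product, each at its lowest located minimum.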